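Start with what a forecaster has on the desk: the drawn reaction, the list of bonds that change, the level and the medium. `C[N:6](C)[C:8](=[O:7])[CH2:4][C:3]#N>>[O:7]=[C:8]=[CH2:4].C[N:6](C)[C:3]#N` is all the chemistry it gets. What it cannot see is any number from the calculation, whether an energy, a length or a bond order.

The drawing itself says a good deal. On the left stands an amide: the dimethylamino nitrogen N6 sits on the carbonyl carbon C8, C8 carries the methylene carbon C4, and C4 carries the cyano carbon C3. On the right stand two small molecules, ketene and dimethylcyanamide. To get there, N6-C3 forms, while N6-C8 and C4-C3 break, all in the same step. C4-C8 rises to a double bond. The dimethylamino group has moved from the carbonyl carbon to the cyano carbon, and the changes link N6, C8, C4 and C3 in a four-membered ring at the transition state.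

The forecaster reasoned that pulling N6 off C8 would cost the amide its special stabilisation. It thought the new bond to N6 would have to form at a linear nitrile carbon inside a tight four-atom ring. The forecaster judged the fragmentation to be uphill, since a stable amide would give way to a reactive ketene and a cyanamide. The forecaster concluded that the transition state should therefore look like the products and be late. The forecaster pictured N6-C8 as stretched from its amide length and N6-C3 as still long. It reasoned that the tight ring, the lost stabilisation and the uphill balance would all add to the barrier.

Now for the calculation. Unless something else is named, an energy here is an electronic energy at M06-2X/def2-TZVP on geometries from B3LYP-D3(BJ)/def2-SVP in the gas phase, and a barrier is counted from the minimum at the reactant end of the path. The path has a single stage, with a single imaginary frequency of 492i cm-1. The whole step carries a 37.7 kcal/mol reaction energy in electronic energy between the minima at the two ends of the path at M06-2X/def2-TZVP//B3LYP-D3(BJ)/def2-SVP in the gas phase.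

How high is the climb on the way? The calculation finds a barrier in electronic energy above the minimum at the reactant end of the path at M06-2X/def2-TZVP//B3LYP-D3(BJ)/def2-SVP in the gas phase that comes to 82.5 kcal/mol. The blind forecast of 52.0 kcal/mol for the barrier in electronic energy above the minimum at the reactant end of the path at M06-2X/def2-TZVP//B3LYP-D3(BJ)/def2-SVP in the gas phase lies 30.5 kcal/mol under the calculated value.

Next come the bonds, beginning with the new one to the migrating nitrogen. The optimised structures have N6-C3 at 1.33 Å at the product end of the path and N6-C3 at 1.50 Å at the transition state. The forecast of 2.00 Å for N6-C3 is 0.50 Å longer than the calculated value.

The old amide bond runs from N6-C8 at 1.37 Å at the reactant end of the path to N6-C8 at 1.66 Å at the transition state. The forecast of 1.85 Å for N6-C8 is 0.19 Å longer than the calculated value.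

The bond between the methylene carbon and the cyano carbon runs from C4-C3 at 1.46 Å at the reactant end of the path to C4-C3 at 1.97 Å at the transition state.

Which of these bonds carries the motion across the top? Of the stretching of the three forming and breaking bonds in the imaginary mode, C4-C3 makes up 79%; of the stretching of the three forming and breaking bonds in the imaginary mode, N6-C3 makes up 11%; of the stretching of the three forming and breaking bonds in the imaginary mode, N6-C8 makes up 10%.

What happens to the electrons on the way up? The charges are IAO charges and the bond orders are of Wiberg's kind, in the IAO basis, at B3LYP-D3(BJ)/def2-SVP. The methylene carbon goes from -0.33 e on C4 at the reactant end of the path to -0.46 e on C4 at the transition state. The amide nitrogen goes from -0.17 e on N6 at the reactant end of the path to -0.04 e on N6 at the transition state. The carbonyl carbon shows 0.42 e on C8 at the reactant end of the path and then 0.41 e on C8 at the transition state. The cyano carbon shows 0.12 e on C3 at the reactant end of the path and then 0.12 e on C3 at the transition state.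

The bond orders come next. The three bonds being made and broken carry a bond order of 0.84 for N6-C3, a bond order of 0.44 for C4-C3 and a bond order of 0.66 for N6-C8. The bond order of C4-C3 at the transition state, 0.44, is smaller than that of N6-C8, 0.66. In the ketene part of the molecule the calculation has a bond order of 1.25 for C4-C8 at the transition state and a bond order of 1.86 for C8-O7.

How far has each bond come? N6-C3 has covered 69% of the way to its product bond order; C4-C3 has covered 58% of the way to its product bond order; N6-C8 has covered 47% of the way to its product bond order. On average the three forming and breaking bonds stand at 58% of their change in bond order, with a synchronicity of 0.90 at the transition state. The blind forecast that the transition state would be late does not hold: the transition state is central.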